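`Cc1ccc([N:2]=[N+:5]=[N-:7])cc1.O=C1OC(=O)[CH:1]=[CH:9]1`

Let us begin with what stays the same in both reactions. The ring anhydride `O=C1OC(=O)[CH:1]=[CH:9]1` is the common partner, and its double bond between C1 and C9 is where the new bonds arrive. The other partner brings a chain of three nitrogens, N2, N5 and N7, with N2 attached to an aryl ring. Here is the 4-methylphenyl case as drawn: `Cc1ccc([N:2]=[N+:5]=[N-:7])cc1.O=C1OC(=O)[CH:1]=[CH:9]1>>Cc1ccc([N:2]2[N:5]=[N:7][C@H:1]3C(=O)OC(=O)[C@@H:9]23)cc1`. Two bonds form, N2-C9 and N7-C1, and the three nitrogens and two carbons close into a five-membered ring. C9-C1 drops to a single bond, and so does N2-N5.

Now the one change. In one reaction the azide is `Cc1ccc([N:2]=[N+:5]=[N-:7])cc1`, with the 4-methylphenyl group on N2; in the other it is `[N-:7]=[N+:5]=[N:2]c1ccccc1Cl`, with the 2-chlorophenyl group on N2. The varied group sits directly on N2, an atom that gains a bond. Within that group, the chlorine is ortho to the ring carbon attached to N2, and the methyl group is para to it. N7, at the other end of the chain, carries no substituent in either reaction.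

Three questions go on the board. How high is the barrier in each member? Does N2-C9, the bond on the changed atom, look different at the transition state? And where does each step end?

We need energies now. Unless something else is named, an energy here is an electronic energy at ωB97M-V/def2-TZVP on geometries from B3LYP-D3(BJ)/def2-SVP in the gas phase and a barrier is counted from the separated molecules. Taking the barrier, going from the 4-methylphenyl member to the 2-chlorophenyl member lowers the barrier in electronic energy above the separated molecules at ωB97M-V/def2-TZVP//B3LYP-D3(BJ)/def2-SVP in the gas phase by 2.6 kcal/mol, from 15.6 kcal/mol to 13.0 kcal/mol.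

Next we open up the two transition states, and we want to talk about how far each bond has come. Here the bond orders are of Wiberg's kind, in the IAO basis and the charges are IAO charges, at B3LYP-D3(BJ)/def2-SVP. We start with the bond on the changed atom, N2-C9, and set it beside N7-C1. N2-C9 at the transition state of the 4-methylphenyl member, 2.05 Å, and N7-C1, 2.07 Å, are about the same, and N7-C1 and N2-C9 are about equally far along at the transition state of the 4-methylphenyl member. Turning to the 2-chlorophenyl member, N2-C9 at the transition state of the 2-chlorophenyl member, 2.03 Å, is shorter than N7-C1, 2.08 Å, and at the transition state of the 2-chlorophenyl member, N7-C1 and N2-C9 are about equally far along. Setting the two members side by side, the two members are about the same in the N2-C9 distance, the N7-C1 distance, the charge on N2, the charge on N7, the charge on C9 and the charge on C1, all at the transition state.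

Where along the path does the saddle point stand? In the calculation, the transition state is central in both members.

And where does each step end, once the five-membered ring is closed? Here the reaction energy in electronic energy between the separate, relaxed molecules of the two sides at ωB97M-V/def2-TZVP//B3LYP-D3(BJ)/def2-SVP in the gas phase for the 4-methylphenyl member, -24.4 kcal/mol, is higher than that for the 2-chlorophenyl member, -26.1 kcal/mol.

A second pair of barriers goes on the board, and the barrier in electronic energy above the separated molecules at B3LYP-D3(BJ)/def2-SVP in the gas phase for the 2-chlorophenyl member, 8.0 kcal/mol, is lower than that for the 4-methylphenyl member, 9.8 kcal/mol.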